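`C#[C:3][C:13](C)(C[OH:6])[CH:4]=[O:8]>>C#[C:3][CH:4]([OH:8])[C:13]1(C)C[O:6]1` is the first reaction; `CC1N[C:14](C)(N)[C:11]1=O.[H][H]>>CC(N[CH:14](C)N)[CH:11]=O` is the second reaction. When the shift of groups inside the ethynyl hydroxy aldehyde and the addition of dihydrogen to the four-membered amino ketone are each carried from the electronic barrier through to the free-energy barrier, does the same reaction stand higher at both ends, or does the order of the two turn round?

Take the aldehyde of the first reaction, `C#[C:3][C:13](C)(C[OH:6])[CH:4]=[O:8]`. Its centre is C13, a quaternary carbon with four carbon groups on it: a methyl group, a hydroxymethyl group, an ethynyl group and a formyl group. C3 is the inner carbon of the ethynyl group, the one bonded to C13. C4 is the carbon of the formyl group and O8 is its oxygen. O6 is the oxygen of the hydroxymethyl group, and H6 is the hydrogen on O6. The molecule has no ring.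

Three bonds form here and two break. C13-C3 breaks, and the ethynyl group leaves the quaternary carbon. C4-C3 forms, and that same group now stands on the carbon of the old formyl group. O6-H6 breaks and O8-H6 forms: the hydrogen passes from one oxygen to the other. C13-O6 forms and closes a ring of three atoms, made up of C13, the methylene carbon and O6. C4-O8 drops to a single bond. At the transition state the reacting atoms form a ring of six atoms: C3, C4, O8, H6, O6 and C13.

The product, `C#[C:3][CH:4]([OH:8])[C:13]1(C)C[O:6]1`, is an isomer of the aldehyde. C4 now bears a hydroxyl group, the ethynyl group and one hydrogen, and it is bonded to C13. C13 keeps its methyl group and is now a member of the small ring. A secondary alcohol and a ring holding one oxygen stand at the end, where a primary alcohol and an aldehyde stood at the start.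

The second reaction starts from the ketone `CC1N[C:14](C)(N)[C:11]1=O` and from dihydrogen, `[H][H]`, whose two atoms are Ha and Hb. The ketone has a ring of four atoms: the ring nitrogen, C14, C11 and a carbon bearing a methyl group and one hydrogen. C11 is the ketone carbon. C14 is bonded to C11 and to the ring nitrogen, and it also carries a methyl group and an amino group.

Two bonds break here and two form. Ha-Hb breaks, and so does the ring bond C14-C11. C14-Ha forms and C11-Hb forms: each carbon of the old ring bond takes one of the two hydrogens. At the transition state the reacting atoms form a ring of four atoms: C14, C11, Hb and Ha.

The product, `CC(N[CH:14](C)N)[CH:11]=O`, is an open chain. C11 and its oxygen are now a formyl group at one end of it, so the ketone has become an aldehyde. C14 carries its methyl group, its amino group and a hydrogen that it did not have at the start. The former ring nitrogen now links two carbons of the chain.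

Side by side, the two drawings run opposite ways. The first reaction closes a ring and gives up a carbonyl group; the second reaction opens a ring and keeps its carbonyl group, now at the end of a chain. Each reaction breaks one carbon-carbon bond. In the first reaction a hydrogen moves between two oxygens, and in the second reaction two hydrogens arrive on two carbons. The triple bond belongs to the first reaction alone, and the nitrogens to the second reaction alone. Counting what enters each drawing, two molecules go into the second reaction, one into the first reaction; in both a hydrogen is among the atoms whose bonds form or break.

The first reaction's barriers are counted from the minimum at the reactant end of the path, the second's from the separated molecules; all stand at ωB97M-V/def2-TZVP on geometries from B3LYP-D3(BJ)/def2-SVP in the gas phase. Zero-point and thermal terms come from a frequency calculation at B3LYP-D3(BJ)/def2-SVP, at 298.15 K.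

For the first reaction, in kcal/mol: 71.3 in electronic energy, 68.3 with zero-point energy, 67.9 as an enthalpy, 68.8 as a free energy (harmonic, 1 atm), 68.7 as a free energy (low modes after Grimme, 1 M).

The barrier of the second reaction, kind by kind, in kcal/mol: 64.1 (electronic energy), 66.4 (with zero-point energy), 64.8 (enthalpy), 73.3 (free energy, harmonic, 1 atm), 71.4 (free energy, low modes after Grimme, 1 M).

From 1 atm to 1 M: the second reaction's free-energy barrier, in which two molecules become one saddle point, falls by 1.9 kcal/mol at 298.15 K (RT ln 24.46); the first reaction's, in which one species goes in, stays as it is. What is left of the last step once the standard state is set aside, -0.1 in the first reaction and 0.0 kcal/mol in the second, is the low modes' treatment after Grimme.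

For the rearranging aldehyde and the ketone meeting dihydrogen, in electronic energy the first reaction's barrier is the higher by 7.2 kcal/mol; in free energy (low modes after Grimme, 1 M) the second reaction's is, by 2.7 kcal/mol: the order has turned round.

One of these reactions keeps all its atoms in a single molecule from start to end, and the other joins a ring ketone to dihydrogen. The gap between the two barriers, the first reaction's less the second's, is +7.2 kcal/mol in electronic energy and -2.7 kcal/mol in free energy (low modes after Grimme, 1 M): a change by -9.9 kcal/mol, made up of -5.3 from zero-point energy, +1.2 from the step to enthalpy, -7.6 from the step to free energy and +1.8 kcal/mol from the last step. Of the four steps the step to free energy moves the gap most; the step to free energy and the last step pull against each other.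

Turning to the ketone with its dihydrogen and the aldehyde on its own, going from enthalpy to free energy (harmonic, 1 atm) moves the second reaction's barrier by +8.5 and the first reaction's by +0.9 kcal/mol: the second reaction's step is the higher by 7.6 kcal/mol.

The aldehyde is one structure at the start and still one structure at its saddle point. The first reaction's step from enthalpy to free energy (harmonic, 1 atm), +0.9 kcal/mol, by its parts: 0.0 from translation, +0.1 from rotation, +0.8 kcal/mol from vibrations.

The ketone and dihydrogen are two molecules at the start and one structure at their saddle point. Of the second reaction's step of +8.5 kcal/mol from enthalpy to free energy (harmonic, 1 atm), translation gives +8.3, rotation +0.9, the vibrations -0.7 kcal/mol.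

Across the two drawings, of the two steps from enthalpy to free energy, the motion of whole molecules (translation and rotation) gives +9.2 in the second reaction and +0.1 kcal/mol in the first reaction: in the second reaction the vibrations give back a part of what the lost motion costs.

With a ketone and dihydrogen on one side and a lone aldehyde on the other, the step from enthalpy to free energy is the higher for the reaction from two molecules, as in 100 of 100 pairs of this kind. At the saddle point the two partners are one structure: what were free motions of two whole molecules are vibrations of one; that costs entropy, and so free energy at 298.15 K.

Reaction by reaction, the step that moves the barrier most is the step from electronic energy to electronic energy with zero-point energy in the first reaction (-3.0 kcal/mol) and the step from enthalpy to free energy (harmonic, 1 atm) in the second (+8.5 kcal/mol).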